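Let us begin at the whiteboard with what the forecaster could see: two structures, the list of bonds that change, the level, the medium and the question asked. What stayed hidden from it was every number of the calculation: for now, each length and each energy on our board is a blank.

Partner A is `NC[N:8]=[O:4]`, which bears O4 and N8, and partner B is `C[CH2:2][O:3][CH3:7]`, which bears C2, O3, H7 and C7. In partner A, N8 carries a double bond to O4 and a single bond to a carbon that bears an amino group. In partner B, O3 links the ethyl carbon C2 to the methyl carbon C7, and H7 is one of the hydrogens on C7. Across the arrow we write `[CH2:7]=[O:3]` and `C[CH2:2][N@@H+:8]([O-:4])CN`. In the second of these, N8 carries four substituents and a formal positive charge, and O4 carries a formal negative charge. Reading the labels, N8 picks up two new bonds, N8-C2 and N8-H7, while C7-H7 and C2-O3 break. N8-O4 drops to a single bond, and C7-O3 rises to a double bond.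

The forecaster pictured the ethyl group travelling from oxygen to nitrogen as a cation-like fragment. It pictured the hydrogen moving from carbon to the same nitrogen as a hydride-like fragment. The forecaster judged the nitroso nitrogen a weak acceptor for an alkyl group and the ether oxygen a poor leaving site without prior protonation. The forecaster thought that neither partner would offer any assistance. It reasoned that the amino group would donate only weakly through a saturated carbon. The forecaster concluded that the barrier would be very high. The forecaster argued that a zwitterionic product would itself be high in energy, and it reasoned that the saddle should therefore lie close to the product. It expected a late transition state, with C2-O3 essentially broken and N8-H7 well on its way to forming. The forecaster expected a long C2-O3 distance and a moderately stretched N8-H7 distance.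

Now we fill in the blanks. What follows is electronic energy at ωB97M-V/def2-TZVP on geometries from B3LYP-D3(BJ)/def2-SVP in the gas phase wherever nothing else is named, with each barrier counted from the separated molecules.

We take the height of the climb to begin with. Keeping the structures of the saddle point and of the minima on both sides as B3LYP-D3(BJ)/def2-SVP gave them, the barrier in electronic energy above the separated molecules in the gas phase is 67.0 kcal/mol at B3LYP-D3(BJ)/def2-SVP, 83.2 kcal/mol at M06-2X/def2-TZVP and 81.9 kcal/mol at ωB97M-V/def2-TZVP. The blind forecast of 62.0 kcal/mol for the barrier in electronic energy above the separated molecules at ωB97M-V/def2-TZVP//B3LYP-D3(BJ)/def2-SVP in the gas phase was 19.9 kcal/mol too low.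

How is the climb shared out between our two partners? The 3.5 kcal/mol of electronic energy to distort partner A, the 80.1 kcal/mol of electronic energy to distort partner B and the electronic interaction energy of -16.6 kcal/mol between them add up to the barrier of 67.0 kcal/mol in electronic energy above the separated molecules at B3LYP-D3(BJ)/def2-SVP in the gas phase. The electronic distortion energy of partner B at B3LYP-D3(BJ)/def2-SVP in the gas phase, 80.1 kcal/mol, is larger than that of partner A, 3.5 kcal/mol. For the step as a whole, the calculation has a reaction energy in electronic energy between the separate, relaxed molecules of the two sides at ωB97M-V/def2-TZVP//B3LYP-D3(BJ)/def2-SVP in the gas phase that comes to 2.6 kcal/mol.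

Let us go to the board's geometry and look at the hydrogen arriving on the nitrogen. The optimised structure has N8-H7 at 1.09 Å at the product end of the path and N8-H7 at 1.49 Å at the transition state. The forecast of 1.35 Å for N8-H7 was 0.14 Å too short.

We move over to the ether oxygen and its bond to the ethyl carbon. Along the path we find C2-O3 at 1.42 Å at the reactant end of the path and C2-O3 at 2.09 Å at the transition state. The forecast of 2.05 Å for C2-O3 was 0.04 Å too short, which counts as a hit.

Two blanks remain among the lengths. For the link from the nitrogen to the ethyl carbon, we write down N8-C2 at 1.49 Å at the product end of the path and N8-C2 at 2.21 Å at the transition state. For the bond that the hydrogen leaves, we write down C7-H7 at 1.11 Å at the reactant end of the path and C7-H7 at 1.23 Å at the transition state.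

Lengths alone give us an uneven ruler, and so we change the ruler. The bond orders are of Wiberg's kind, in the IAO basis and the charges are IAO charges, at B3LYP-D3(BJ)/def2-SVP. The bond order of N8-H7 at the transition state, 0.28, and that of N8-C2, 0.32, are about the same, and the bond order of C2-O3 at the transition state, 0.41, is smaller than that of C7-H7, 0.61. The two bonds that are drawn double at one end of the reaction appear on the board with a bond order of 1.65 for N8-O4 at the transition state and a bond order of 1.28 for C7-O3.

Now we set each bond against its own two ends. On the nitrogen, N8-H7 stands at 40% of its change in bond order, and N8-C2 stands at 34% of its change in bond order. On the ether, C7-H7 stands at 36% of its change in bond order, and C2-O3 stands at 57% of its change in bond order. C2-O3 is further along than C7-H7 at the transition state, and C2-O3 is further along than N8-C2 at the transition state. C7-H7 and N8-C2 are about equally far along at the transition state. Along the path the bonds change in one stage. On average the four forming and breaking bonds stand at 42% of their change in bond order at the transition state. The blind forecast that the transition state would be late does not hold: the saddle point is central.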